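Student: Which bonds have to be made and broken to get through `F[C:8]F.C[C:3](C)=[CH:5]Br>>C[C:3]1(C)[C:8](F)(F)[C@H:5]1Br`?

Tutor: Two bonds have to be made, C8-C3 and C8-C5. No bond breaks outright, and C3-C5 drops to a single bond. As drawn, from left to right, this step is an addition of a singlet carbene to an alkene (cyclopropanation). The carbene is `F[C:8]F`, with its carbon labelled C8; that atom bears two fluorines and has two bonds in all. The alkene is `C[C:3](C)=[CH:5]Br`, whose double bond joins C3 and C5. Two methyl groups sit on C3, and C5 carries one bromine and one hydrogen. Both molecules are neutral as drawn, with no formal charge on any atom. The one product is `C[C:3]1(C)[C@H:5](Br)[C:8]1(F)F`, a cyclopropane, whose ring has three carbons. Each alkene carbon gains one new bond in this step, while C8 gains two and ends with four bonds. C5 is the one stereocentre of the product, drawn with a single definite configuration; the two methyl groups on C3 are alike, as are the two fluorines on C8.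

Everything here is at B3LYP-D3(BJ)/def2-SVP in the gas phase, the geometries and harmonic frequencies too; in this class two molecules become one; both reaction energies are differences between the separate, relaxed molecules of the two sides, product side less reactant side; each species counts as an ideal gas at 1 atm, 298.15 K. A correction of +16.8 kcal/mol leads from this step's reaction energy of -51.8 kcal/mol in electronic energy to -35.0 kcal/mol in free energy. Two molecules end as one, so free motion has turned into vibration: the entropy term alone comes to +13.8 kcal/mol; the remaining +3.0 kcal/mol of the correction comes from zero-point energy and thermal enthalpy. Class aside, over 22,021 computed steps in which two molecules become one, none larger than 28 non-hydrogen atoms, around a median of +18.1 kcal/mol, four in five of the corrections lie from +16.1 kcal/mol to +19.7 kcal/mol; without a class to go by, the estimate is the electronic reaction energy plus 18.1 kcal/mol, give or take 2.0 kcal/mol. That margin comes from the classes counted, most of them cycloadditions, and does not hold for every class: many steps that join two molecules add only about 15 kcal/mol. In this one class 134 steps are counted: median correction +16.7 kcal/mol, four fifths of them between +16.1 kcal/mol and +17.2 kcal/mol; this step's own correction lies inside that range. The finer rule puts the reaction energy in free energy of a further step of the class at its electronic reaction energy plus 16.7 kcal/mol, margin 0.6 kcal/mol, as far as that range reaches from the median; it is the correction's spread that the margin measures: how accurate the reaction energy is at this level is another matter. This step by the coarser rule: -33.7 kcal/mol, against -35.0 kcal/mol from the calculation, a gap of 1.3 kcal/mol, inside that rule's margin of 2.0 kcal/mol. By the class's rule the estimate is -51.8 kcal/mol plus 16.7 kcal/mol, or -35.1 kcal/mol: a gap of 0.1 kcal/mol to the computed -35.0 kcal/mol, inside that rule's margin of 0.6 kcal/mol; on this step the class's rule is the closer of the two.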